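Two bonds have to be made in `C/[N:3]=[N+:1](\C)[N-:2]C(=O)C(F)(F)F.c1csc([C:5]#[CH:7])c1>>C[N:3]1[N:1](C)[N:2](C(=O)C(F)(F)F)[CH:7]=[C:5]1c1cccs1`: N3-C5 and N2-C7. No bond between two atoms is lost outright: N3-N1 drops to a single bond, and C5-C7 drops to a double bond. The nitrogen reactant, `C/[N:3]=[N+:1](\C)[N-:2]C(=O)C(F)(F)F`, is an open chain of three nitrogens. N3 carries a methyl group and is joined by a double bond to N1, which carries the second methyl group and the formal positive charge. N1 is joined by a single bond to N2, which carries the formal negative charge and the trifluoroacetyl group. The other reactant, `[CH:7]#[C:5]c1cccs1`, is a terminal alkyne: C5 carries a thienyl group, attached through the ring carbon next to sulfur, and C7 carries the one hydrogen. The two ends of the nitrogen chain, N3 and N2, are the atoms that meet the alkyne, while N1 in the middle keeps its three neighbours. The labels pair the ends with the carbons. The nitrogen with the methyl group goes to the carbon with the thienyl group, and the nitrogen with the trifluoroacetyl group goes to the carbon with the hydrogen. Counting neighbours makes the change plain: N3, N2, C5 and C7 each have two in the reactants and three in the product. The trifluoroacetyl group and the thienyl ring are carried along on N2 and C5. The product, `C[N:3]1[C:5](c2cccs2)=[CH:7][N:2](C(=O)C(F)(F)F)[N:1]1C`, is a ring of five atoms, running N3, N1, N2, C7, C5 and back to N3, with C5-C7 as its one double bond. Each nitrogen in it has three single bonds, and the drawn product bears no formal charges. At the saddle point of this step the reacting atoms form a ring of five atoms.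

No structure was relaxed in a solvent: each number there rests on single points at the gas-phase geometries and is set against the gas phase; energies are electronic, at B3LYP-D3(BJ)/def2-SVP, the barrier counted from the complex of the two partners; 0.5 kcal/mol or less counts as about the same. The calculation gives a barrier of 15.5 kcal/mol in the gas phase. This saddle point is the one that joins N3 to C5 and N2 to C7. For acetonitrile, the conductor-like model raises the barrier by 1.6 kcal/mol; SMD raises it by 1.0 kcal/mol. For toluene, the conductor-like model raises the barrier by 0.8 kcal/mol; SMD lowers it by 0.1 kcal/mol: the second counts as about the same as in the gas phase. Acetonitrile leaves the barrier 0.8 kcal/mol above where toluene leaves it, both in the conductor-like model. By charge is meant the IAO charge. The labelled atoms are the three chain nitrogens N3, N1 and N2 and the two alkyne carbons C5 and C7; at them N3-C5 and N2-C7 form, N3-N1 drops to a single bond, C5-C7 drops to a double bond, and N1-N2 is drawn single on both sides. Signs aside, the labelled atoms bear 0.28 e less charge at the transition state than at the reactant end of the path. Take 100 steps computed alike whose labelled atoms bear over 0.10 e less charge, signs aside, at the transition state: acetonitrile in the conductor-like model lowers the barrier in 31 of them, leaves it about the same in 35 and raises it in 34; this step is among the 34 with the higher barrier; in SMD acetonitrile raises this step's barrier.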